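Student: What number do people mean when they quote the barrier of this cycloaddition?

Tutor: Look at the drawn structures before any number. In `COC(=O)[C:6]#[N+:5][N-:4]C` the carbon end C6 bears a methyl ester group, and the nitrogen end N4 bears a methyl group and the formal negative charge; N5 between them is formally positive. In `N#C/[CH:9]=[CH:1]\C#N` each of the alkene carbons C9 and C1 bears one cyano group, and the two stand cis. C6-C9 forms and N4-C1 forms, giving the ring of `COC(=O)[C:6]1=[N:5][N:4](C)[C@@H:1](C#N)[C@H:9]1C#N`.

From these structures the forecaster reasoned that the dipole would give electrons to the alkene, whose two cyano groups should make it a good taker. It thought that the ester group on C6 would partly offset this gain. The forecaster judged the dipole reactive and expected an easy climb on that account. For the reaction energy, the forecaster argued that trading pi bonds for sigma bonds should release plenty of energy, and it reasoned that conjugation of the cyano groups with the alkene would trim the release.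

Now the convention: unless something else is named, an energy here is an electronic energy at ωB97M-V/def2-TZVP on geometries from B3LYP-D3(BJ)/def2-SVP in the gas phase, and a barrier is counted from the separated molecules. For this saddle point the calculation finds a barrier in electronic energy above the separated molecules at ωB97M-V/def2-TZVP//B3LYP-D3(BJ)/def2-SVP in the gas phase that comes to 0.8 kcal/mol. On the height of the climb, the blind forecast of 10.0 kcal/mol for the barrier in electronic energy above the separated molecules at ωB97M-V/def2-TZVP//B3LYP-D3(BJ)/def2-SVP in the gas phase lies 9.2 kcal/mol over the calculated value. The ring closure comes with a reaction energy in electronic energy between the separate, relaxed molecules of the two sides at ωB97M-V/def2-TZVP//B3LYP-D3(BJ)/def2-SVP in the gas phase that comes to -65.8 kcal/mol. The blind forecast of -45.0 kcal/mol for the reaction energy in electronic energy between the separate, relaxed molecules of the two sides at ωB97M-V/def2-TZVP//B3LYP-D3(BJ)/def2-SVP in the gas phase lies 20.8 kcal/mol over the calculated value.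

Next, change the kind of energy. With the vibrational ground state counted in, going from electronic energy to electronic energy with zero-point energy at B3LYP-D3(BJ)/def2-SVP in the gas phase moves the barrier, counted from the separated molecules, by 0.9 kcal/mol, which counts as about the same. One kind further, going from electronic energy to enthalpy at B3LYP-D3(BJ)/def2-SVP in the gas phase moves the barrier, counted from the separated molecules, by 0.5 kcal/mol, which counts as about the same. Then comes the free energy: going from electronic energy to free energy (harmonic, 1 atm) at B3LYP-D3(BJ)/def2-SVP in the gas phase raises the barrier, counted from the separated molecules, by 14.0 kcal/mol. The treatment of low modes after Grimme lets each vibration's entropy lie between that of a harmonic oscillator and that of a free rotor, closer to the rotor the softer the vibration is, while zero-point energy and enthalpy stay harmonic. With it the same saddle point has a barrier in free energy (low modes after Grimme, 1 atm) above the separated molecules at ωB97M-V/def2-TZVP//B3LYP-D3(BJ)/def2-SVP in the gas phase that comes to 15.3 kcal/mol. Changing the standard state as well leaves a barrier in free energy (low modes after Grimme, 1 M) above the separated molecules at ωB97M-V/def2-TZVP//B3LYP-D3(BJ)/def2-SVP in the gas phase that comes to 13.4 kcal/mol.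

Finally, keep the structures and change the method: on the geometries optimised at B3LYP-D3(BJ)/def2-SVP, the saddle point's and those of the minima on both sides, the barrier in electronic energy above the separated molecules in the gas phase comes to -4.7 kcal/mol at B3LYP-D3(BJ)/def2-SVP, -0.7 kcal/mol at B3LYP-D3(BJ)/def2-TZVP, 2.1 kcal/mol at M06-2X/def2-TZVP and 0.8 kcal/mol at ωB97M-V/def2-TZVP.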